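`C=CC[N+:5](=[CH2:3])[O-:2].COC[C:1]#[CH:6]>>C=CC[N:5]1[CH2:3][C:1](COC)=[CH:6][O:2]1`

`C1CC1[N+:5](=[CH2:3])[O-:2].COC[C:1]#[CH:6]>>COC[C:1]1=[CH:6][O:2][N:5](C2CC2)[CH2:3]1`

The pair shown is made of two reactions of a single class: from left to right as drawn, a 1,3-dipolar cycloaddition of a nitrone to an alkyne each time.

One group separates the two: N5 carries an allyl group in the allyl member and a cyclopropyl group, a ring of three carbon atoms, in the cyclopropyl member. On the left-hand side of each reaction stand two molecules. The nitrone has N5 doubly bonded to the methylene carbon C3 and singly bonded to O2, with a formal positive charge on N5 and a formal negative charge on O2. Its partner, identical in both members, is an alkyne whose terminal carbon C6 bears a hydrogen and whose internal carbon C1 bears a methoxymethyl group. On the right-hand side stands one neutral molecule with a ring of five atoms, running N5, C3, C1, C6, O2 and back to N5. Two bonds are new there: C3-C1 forms and O2-C6 forms. No connection between atoms is lost: C3-N5 drops to a single bond, and C1-C6, triple on the left-hand side, is a double bond on the right-hand side. The formal charges are gone. The changed group sits on N5 on both sides, directly on an atom whose bonds change; on the right-hand side it is a substituent of the ring at that nitrogen.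

The reaction energies compared come from the single level B3LYP-D3(BJ)/def2-SVP, for the gas phase; two reaction energies within 1.0 kcal/mol of each other are too close to call; otherwise the more negative one is named as the lower; neither kind of energy has structures of its own: structures and harmonic frequencies are those of B3LYP-D3(BJ)/def2-SVP; a reaction energy is, for both members, the difference between the separate, relaxed molecules of the two sides, left-hand side subtracted from right-hand side; the zero-point-corrected energy of a molecule is its electronic energy together with what its harmonic vibrations hold at absolute zero.

The reaction energies in electronic energy are -52.8 kcal/mol (the allyl member) and -51.5 kcal/mol (the cyclopropyl member): the allyl member is lower in reaction energy by 1.3 kcal/mol.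

The allyl member's reaction energy in the zero-point-corrected energy amounts to -48.6 kcal/mol, the cyclopropyl member's to -47.5 kcal/mol; the two differ by 1.1 kcal/mol, with the allyl member the lower.

On paper, the cyclopropyl member's reaction forwards and the allyl member's backwards add up to an exchange, whose energy is the cyclopropyl member's reaction energy less the allyl member's.

The allyl member's reaction energy shifts by +4.2 kcal/mol between electronic energy and the zero-point-corrected energy; the cyclopropyl member's shifts by +4.0 kcal/mol; the difference reads +1.3 kcal/mol in electronic energy and +1.1 kcal/mol in the zero-point-corrected energy and so changes by 0.2 kcal/mol.

In this class, where 301 pairs of 307 reactions are counted, a pair's difference changes by a median of 0.2 kcal/mol, against 4.0 kcal/mol for a reaction energy alone, both as sizes; in eight pairs out of ten the change is 0.4 kcal/mol or less; a lower member is named in electronic energy in 193 pairs; in the zero-point-corrected energy that member stays lower in 187, gives way in none, and the call is too close in 6; that count includes this pair.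

If a further pair from the class is to be judged, the difference in the zero-point-corrected energy can be put equal to the one in electronic energy, a rule that is off by 0.4 kcal/mol or less eight times out of ten; the lower member stays the lower in 187 of 193 pairs that can be ranked; the 0.2 kcal/mol of a difference compares with 4.0 kcal/mol for a reaction energy on its own: at least double; the 0.4 kcal/mol reflects how the differences scatter, not how accurate the harmonic treatment is.

Held against that rule, this pair's difference changes by 0.2 kcal/mol, within the rule's 0.4 kcal/mol; and the allyl member keeps the lower reaction energy from electronic energy to the zero-point-corrected energy.

How often such an estimate holds was counted on some computed cases of the class; for further cases it may hold less often.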